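In `c1cc(/[CH:1]=[CH:3]/COC/[CH:9]=[CH:5]/[CH:8]=[CH2:7])ccn1>>c1cc([C@@H:1]2[CH2:7][CH:8]=[CH:5][C@@H:9]3COC[C@H:3]32)ccn1` a pyridine ring sits directly on C1, and C1 shares its double bond with C3. C3 carries a methylene group, and an oxygen and a second methylene group link it to C9. C9 starts a run of four carbons, C9, C5, C8 and C7, with double bonds at C5-C9 and C7-C8, and C7 is a bare methylene end. So the oxygen chain ties both reacting parts into one molecule.

C7-C1 forms and C9-C3 forms, two bonds in all. C8-C5 rises to a double bond. C7-C8 drops to a single bond, C5-C9 drops to a single bond and C1-C3 drops to a single bond. The product has a six-membered carbon ring, made of C1, C7, C8, C5, C9 and C3, with the pyridine ring on C1 and a five-membered ring holding the oxygen fused at C9 and C3.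

As drawn, from left to right, this step is an intramolecular Diels-Alder reaction.

The saddle point and the minima on both sides were optimised at B3LYP-D3(BJ)/def2-SVP, and every other level here is a single point on those structures. At the saddle point the ring fusion is trans. How high is the barrier for this step, and what number does each level give for the same structures? How far does each number sit from the one at the geometry's own level?

For what follows, energies are given in electronic energy at B3LYP-D3(BJ)/def2-SVP in the gas phase and a barrier is counted from the reactant at its lowest located minimum, unless something else is named. The step has a barrier that comes to 22.1 kcal/mol above the reactant at its lowest located minimum, in electronic energy at B3LYP-D3(BJ)/def2-SVP in the gas phase. One single point yields a barrier that comes to 21.4 kcal/mol above the reactant at its lowest located minimum, in electronic energy at B3LYP-D3(BJ)/6-31G(d)//B3LYP-D3(BJ)/def2-SVP in the gas phase. The next brings a barrier that comes to 24.8 kcal/mol above the reactant at its lowest located minimum, in electronic energy at ωB97X-D/def2-SVP//B3LYP-D3(BJ)/def2-SVP in the gas phase. Another comes out at a barrier that comes to 26.0 kcal/mol above the reactant at its lowest located minimum, in electronic energy at ωB97X-D/6-311+G(d,p)//B3LYP-D3(BJ)/def2-SVP in the gas phase. The remaining single point puts the step at a barrier that comes to 26.1 kcal/mol above the reactant at its lowest located minimum, in electronic energy at ωB97M-V/def2-TZVP//B3LYP-D3(BJ)/def2-SVP in the gas phase.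

Now the whole step, from the open chain to the fused rings. The geometry's own level has a reaction energy of -28.7 kcal/mol between the reactant and the product, each at its lowest located minimum, in electronic energy at B3LYP-D3(BJ)/def2-SVP in the gas phase. The same pair of structures yields a reaction energy of -29.4 kcal/mol between the reactant and the product, each at its lowest located minimum, in electronic energy at B3LYP-D3(BJ)/6-31G(d)//B3LYP-D3(BJ)/def2-SVP in the gas phase. The next single point brings a reaction energy of -38.5 kcal/mol between the reactant and the product, each at its lowest located minimum, in electronic energy at ωB97X-D/def2-SVP//B3LYP-D3(BJ)/def2-SVP in the gas phase. Another comes out at a reaction energy of -34.7 kcal/mol between the reactant and the product, each at its lowest located minimum, in electronic energy at ωB97X-D/6-311+G(d,p)//B3LYP-D3(BJ)/def2-SVP in the gas phase. The remaining one has a reaction energy of -34.1 kcal/mol between the reactant and the product, each at its lowest located minimum, in electronic energy at ωB97M-V/def2-TZVP//B3LYP-D3(BJ)/def2-SVP in the gas phase.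

Back at the saddle point, the barriers can now be set against the geometry's own level, in the same order. To begin, with B3LYP-D3(BJ)/def2-SVP as the reference, B3LYP-D3(BJ)/6-31G(d)//B3LYP-D3(BJ)/def2-SVP moves the barrier, counted from the reactant at its lowest located minimum, by no more than 0.7 kcal/mol, in electronic energy in the gas phase: the two values count as about the same. Next, with B3LYP-D3(BJ)/def2-SVP as the reference, ωB97X-D/def2-SVP//B3LYP-D3(BJ)/def2-SVP gives a barrier, counted from the reactant at its lowest located minimum, that is 2.7 kcal/mol higher, in electronic energy in the gas phase. Then, with B3LYP-D3(BJ)/def2-SVP as the reference, ωB97X-D/6-311+G(d,p)//B3LYP-D3(BJ)/def2-SVP gives a barrier, counted from the reactant at its lowest located minimum, that is 3.9 kcal/mol higher, in electronic energy in the gas phase. Finally, with B3LYP-D3(BJ)/def2-SVP as the reference, ωB97M-V/def2-TZVP//B3LYP-D3(BJ)/def2-SVP gives a barrier, counted from the reactant at its lowest located minimum, that is 4.0 kcal/mol higher, in electronic energy in the gas phase.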